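The difluoromethyl member: `CC[C:9](C)=[C:8]=O.FC(F)[CH:5]=[O:2]>>CC[C@@:9]1(C)[C:8](=O)[O:2][C@H:5]1C(F)F`. The 3,5-difluorophenyl member: `CC[C:9](C)=[C:8]=O.Fc1cc(F)cc([CH:5]=[O:2])c1>>CC[C@@:9]1(C)[C:8](=O)[O:2][C@H:5]1c1cc(F)cc(F)c1`. The pair shown is made of two reactions of a single class: from left to right as drawn, a [2+2] cycloaddition of a ketene with a carbonyl compound to a beta-lactone each time.

Both reactions have the same ketene on the left-hand side: C9 carries an ethyl and a methyl group and is double-bonded to C8, and C8 is double-bonded to the ketene oxygen. Its partner in each case is an aldehyde, with C5 double-bonded to O2 and carrying one hydrogen. On the right-hand side of each reaction stands one molecule, built on a four-membered ring that runs C9, C8, O2, C5 and back to C9, with the ketene oxygen now a carbonyl oxygen on C8. Two bonds form, C9-C5 and C8-O2, and they close the ring. C9-C8 drops to a single bond, and C5-O2 drops to a single bond. C9 and C5 each bear four different groups on the right-hand side.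

The one group that is changed sits on C5, an atom whose bonds change, on both sides of the reaction. In the difluoromethyl member it is a carbon with two fluorines and one hydrogen, bonded straight to C5, and each fluorine stands two bonds from C5. In the 3,5-difluorophenyl member it is a benzene ring bonded to C5 through one ring carbon, and each of its two fluorines stands four bonds from C5.

The four reaction energies are computed at B3LYP-D3(BJ)/def2-SVP for the gas phase; a reaction energy is, for both members, the difference between the separate, relaxed molecules of the two sides, left-hand side subtracted from right-hand side; neither kind of energy has structures of its own: structures and harmonic frequencies are those of B3LYP-D3(BJ)/def2-SVP; lower means further towards the negative; at 1.0 kcal/mol or less apart, two reaction energies are too close to call; the conditions behind a free energy are an ideal gas at 1 atm for each molecule, and 298.15 K; two molecules end as one in both reactions: translation and rotation are given up for vibration, a loss of entropy that the free energy counts and the electronic energy does not. In electronic energy, -40.2 kcal/mol is computed as the reaction energy of the difluoromethyl member, -32.5 kcal/mol as that of the 3,5-difluorophenyl member; the difluoromethyl member's reaction energy is the lower of the two, by 7.7 kcal/mol. The difluoromethyl member has a reaction energy of -21.1 kcal/mol in free energy, the 3,5-difluorophenyl member one of -14.5 kcal/mol; the difference comes to 6.6 kcal/mol, and the lower value belongs to the difluoromethyl member. The 3,5-difluorophenyl member's reaction energy less the difluoromethyl member's equals the energy of an exchange on paper, in which the 3,5-difluorophenyl member's reaction runs forwards and the difluoromethyl member's backwards. On going from electronic energy to free energy the reaction energy of the difluoromethyl member shifts by +19.1 kcal/mol, the one of the 3,5-difluorophenyl member by +18.0 kcal/mol; the difference between the two changes by 1.1 kcal/mol, from +7.7 kcal/mol to +6.6 kcal/mol. For this class the count runs over 461 pairs, which draw on 357 reactions: this change of the kind of energy shifts a reaction energy by 18.1 kcal/mol and the difference within a pair by 0.3 kcal/mol, median sizes; in eight pairs out of ten the difference changes by at most 0.7 kcal/mol; a lower member can be named in electronic energy in 393 pairs: in free energy the same member is lower in 378, the other in none, and the call is too close in 15; this pair is part of that count. In the case of one more pair from this class, no correction is applied: the difference in electronic energy is taken over in free energy, and eight times out of ten that misses by 0.7 kcal/mol or less; the lower member stays the lower in 378 of 393 pairs that can be ranked; the 0.3 kcal/mol of a difference compares with 18.1 kcal/mol for a reaction energy on its own: at least double; the accuracy of the harmonic treatment is not what these counts test. In this pair the difference changes by 1.1 kcal/mol, outside the rule's 0.7 kcal/mol; the ranking is the same both times: the difluoromethyl member lies lower in electronic energy and in free energy.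

How often such an estimate holds was counted on some computed cases of the class; for further cases it may hold less often.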